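Look first at the groups in `Cl/[CH:1]=[CH:7]/[CH:3]=[CH2:4].CO/[CH:5]=[CH:8]/C#N>>CO[C@H:5]1[C@@H:1](Cl)[CH:7]=[CH:3][CH2:4][C@@H:8]1C#N`: a chlorine sits on C1 at one end of the four-carbon chain, the other end, C4, is a plain methylene, and the alkene carries a methoxy group on C5 and a cyano group on C8. The step drawn here, read from left to right, is a Diels-Alder reaction. C1-C5 and C4-C8 are the new bonds. C7-C1, C4-C3 and C8-C5 each drop to a single bond, and C3-C7 rises to a double bond. The product is a six-membered carbon ring. The transition state is exo, and its reacting atoms form a ring of six atoms.

From the structures alone, one would expect these groups to pull in different directions. The forecaster reasoned that the cyano group on C8 would make the alkene electron poor and speed the reaction. It reasoned that the methoxy group on C5 would push electron density back and blunt that effect. The forecaster judged that the chlorine on C1 would deactivate weakly by induction and donate a little through its lone pairs. The forecaster reasoned that trading two pi bonds for two sigma bonds should make the step run downhill. It thought that three substituents on neighbouring ring carbons and the lost conjugation of the cyano and methoxy groups would trim that gain.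

The question now is how high the climb is. Unless something else is named, barriers are counted from the separated molecules and given in electronic energy, in the gas phase, at ωB97M-V/def2-TZVP//B3LYP-D3(BJ)/def2-SVP. The calculation gives a barrier of 22.7 kcal/mol at ωB97M-V/def2-TZVP//B3LYP-D3(BJ)/def2-SVP in the gas phase, in electronic energy, above the separated molecules. The blind forecast of 24.0 kcal/mol for the barrier in electronic energy above the separated molecules at ωB97M-V/def2-TZVP//B3LYP-D3(BJ)/def2-SVP in the gas phase lies 1.3 kcal/mol over the calculated value and counts as a hit.

The same saddle point can be quoted in other kinds of energy. Zero-point energy comes in with a barrier of 24.0 kcal/mol at ωB97M-V/def2-TZVP//B3LYP-D3(BJ)/def2-SVP in the gas phase, in electronic energy with zero-point energy, above the separated molecules. Enthalpy brings a barrier of 23.3 kcal/mol at ωB97M-V/def2-TZVP//B3LYP-D3(BJ)/def2-SVP in the gas phase, in enthalpy, above the separated molecules. Free energy brings a barrier of 37.3 kcal/mol at ωB97M-V/def2-TZVP//B3LYP-D3(BJ)/def2-SVP in the gas phase, in free energy (harmonic, 1 atm), above the separated molecules. The low modes are treated next, which gives a barrier of 37.8 kcal/mol at ωB97M-V/def2-TZVP//B3LYP-D3(BJ)/def2-SVP in the gas phase, in free energy (low modes after Grimme, 1 atm), above the separated molecules. A standard state is the reference concentration assigned to each dissolved molecule when its free energy is counted. The harmonic treatment at the molar standard state gives a barrier of 35.4 kcal/mol at ωB97M-V/def2-TZVP//B3LYP-D3(BJ)/def2-SVP in the gas phase, in free energy (harmonic, 1 M), above the separated molecules. The low-mode treatment at that standard state gives a barrier of 35.9 kcal/mol at ωB97M-V/def2-TZVP//B3LYP-D3(BJ)/def2-SVP in the gas phase, in free energy (low modes after Grimme, 1 M), above the separated molecules.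

Now the method, with the structures left alone. Keeping the structures of the saddle point and of the minima on both sides as B3LYP-D3(BJ)/def2-SVP gave them, the barrier in electronic energy above the separated molecules in the gas phase is 16.8 kcal/mol at B3LYP-D3(BJ)/def2-SVP, 17.1 kcal/mol at B3LYP-D3(BJ)/6-31G(d), 19.6 kcal/mol at M06-2X/6-311+G(d,p), 24.9 kcal/mol at ωB97X-D/def2-TZVP and 22.7 kcal/mol at ωB97M-V/def2-TZVP. Each method can also be set beside the one that made the geometries. Set against B3LYP-D3(BJ)/def2-SVP, B3LYP-D3(BJ)/6-31G(d)//B3LYP-D3(BJ)/def2-SVP moves the barrier, counted from the separated molecules, by 0.3 kcal/mol: the two values count as about the same; both barriers are in electronic energy in the gas phase. Set against B3LYP-D3(BJ)/def2-SVP, M06-2X/6-311+G(d,p)//B3LYP-D3(BJ)/def2-SVP raises the barrier, counted from the separated molecules, by 2.8 kcal/mol; both barriers are in electronic energy in the gas phase. Set against B3LYP-D3(BJ)/def2-SVP, ωB97X-D/def2-TZVP//B3LYP-D3(BJ)/def2-SVP raises the barrier, counted from the separated molecules, by 8.1 kcal/mol; both barriers are in electronic energy in the gas phase.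

Solvent comes last. At B3LYP-D3(BJ)/def2-SVP, in electronic energy, a conductor-like polarizable continuum model of acetonitrile in place of the gas phase raises the barrier, counted from the separated molecules, by 2.0 kcal/mol. At B3LYP-D3(BJ)/def2-SVP, in electronic energy, the SMD (solvation model based on density) continuum model of acetonitrile in place of the gas phase raises the barrier, counted from the separated molecules, by 1.6 kcal/mol. A second solvent comes next. At B3LYP-D3(BJ)/def2-SVP, in electronic energy, a conductor-like polarizable continuum model of toluene in place of the gas phase raises the barrier, counted from the separated molecules, by 1.1 kcal/mol. At B3LYP-D3(BJ)/def2-SVP, in electronic energy, the SMD (solvation model based on density) continuum model of toluene in place of the gas phase raises the barrier, counted from the separated molecules, by 1.2 kcal/mol.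

That leaves the ring itself, where the step leads. The step has a reaction energy of -40.6 kcal/mol at ωB97M-V/def2-TZVP//B3LYP-D3(BJ)/def2-SVP in the gas phase, in electronic energy, between the separate, relaxed molecules of the two sides. The blind forecast of -33.0 kcal/mol for the reaction energy in electronic energy between the separate, relaxed molecules of the two sides at ωB97M-V/def2-TZVP//B3LYP-D3(BJ)/def2-SVP in the gas phase lies 7.6 kcal/mol over the calculated value. The path has a reaction energy of -33.2 kcal/mol at B3LYP-D3(BJ)/def2-SVP in the gas phase, in electronic energy, between the minima at the two ends of the path. It also has a reaction energy of -38.2 kcal/mol at ωB97M-V/def2-TZVP//B3LYP-D3(BJ)/def2-SVP in the gas phase, in electronic energy, between the minima at the two ends of the path.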